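Start with the groups on the reacting atoms, as drawn in `COC(=O)[C:6](C)=[N+:8]=[N-:1].N#C[C:3]#[CH:5]>>COC(=O)[C@@:6]1(C)[N:8]=[N:1][C:3](C#N)=[CH:5]1`: C6 carries a methyl group and a methyl ester group, C3 carries a cyano group, and C5 carries one hydrogen. As drawn, from left to right, this step is a 1,3-dipolar cycloaddition of a diazo compound to an alkyne.

Take the diazo compound. Its reacting chain runs C6, N8, N1. C6 is double-bonded to N8, which bears the formal positive charge, and N8 is double-bonded to the terminal N1, which bears the formal negative charge. C6 has no hydrogen: its other two bonds go to the methyl carbon and the ester carbonyl carbon.

Now the alkyne. Its heavy atoms form a chain of four: the cyano nitrogen, the cyano carbon, C3 and C5. C3 and C5 share the carbon-carbon triple bond, and its two ends differ: C3 bears the cyano group, C5 the hydrogen.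

Two bonds form. C6-C5 joins the diazo carbon to the hydrogen-bearing alkyne carbon, and N1-C3 joins the terminal nitrogen to the cyano-bearing alkyne carbon. C6-N8 drops to a single bond. C5-C3 drops from a triple to a double bond.

At the saddle point the reacting atoms form a ring of five atoms, and the ester carbonyl group is s-trans to the reacting C6-N8 double bond.

The product is a neutral five-membered ring made of C6, N8, N1, C3 and C5, with both formal charges gone. C6 now holds four different groups and is drawn with one configuration.

B3LYP-D3(BJ)/def2-SVP, gas phase, for energies, geometries and harmonic frequencies alike; in this class two molecules meet at the saddle point, and both barriers count from the separated molecules. The energy that vibrations keep at absolute zero, the zero-point energy, differs between starting point and saddle point: that difference is added. This reaction's barrier: 9.8 kcal/mol in electronic energy, 10.5 kcal/mol with zero-point energy; the correction is +0.7 kcal/mol. Four in five of 227 counted reactions of the class show a correction from +0.5 kcal/mol to +1.2 kcal/mol, median +0.8 kcal/mol. For a further reaction of the class: its electronic barrier plus 0.8 kcal/mol, margin 0.4 kcal/mol: enough in at least four of five counted reactions. Here: 9.8 kcal/mol plus 0.8 kcal/mol makes 10.6 kcal/mol, against 10.5 kcal/mol computed: 0.1 kcal/mol apart, inside the margin.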